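`C=C[N:4](N)[O:2][CH:7]=C`

The bonds to make and break, N4-C7 and C7-O2, are those of `C=C[N:4](N)[O:2][CH:7]=C>>C=C[N+:4](N)([O-:2])[CH:7]=C`. What changes in this step is this: a carbon-nitrogen bond forms and a carbon-oxygen bond breaks; the class of this step holds steps that start from one molecule, taken from two public data sets and computed anew, that share one pattern of such changes with it. Membership goes by the changing bonds and by which of them share an atom, not by what else the molecule bears; the largest member has 10 non-hydrogen atoms.

What does the reactant bear at its reacting atoms? It is a single open-chain molecule. N4 is a neutral nitrogen with three single bonds: one to O2, one to an amino group and one to a vinyl group. O2 is a neutral oxygen with two single bonds, one to N4 and one to C7. C7 is a vinyl carbon, with one hydrogen and a double bond to a methylene end.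

Where does the vinyl group on O2 end up? C7-O2 breaks and N4-C7 forms in the same step, so that group passes from the oxygen to the neighbouring nitrogen, and C7 is then bonded to N4.

What is new in the product? N4 now has four bonds, to two vinyl groups, the amino group and O2, and it bears a formal positive charge. O2 has one bond, to N4, and bears a formal negative charge.

On geometries from B3LYP-D3(BJ)/def2-SVP throughout: electronic energies in the gas phase, with barriers from the minimum at the reactant end of the path. -0.6 kcal/mol: by so much this step's barrier moves from M06-2X/def2-TZVP, 50.9 kcal/mol, to ωB97M-V/def2-TZVP, 50.3 kcal/mol. Over 120 steps of the class, computed alike, that change has a median of -2.3 kcal/mol; its middle eight tenths run from -3.1 kcal/mol to -0.2 kcal/mol: this step lies inside that span. For a next step of this class computed alike, add the class's median to its barrier at M06-2X/def2-TZVP and allow 2.1 kcal/mol either way for the barrier at ωB97M-V/def2-TZVP: in the class itself that held for eight of ten or more of the steps. If nothing is added, this step's barrier at M06-2X/def2-TZVP is 0.6 kcal/mol off the one at ωB97M-V/def2-TZVP; the sum with the median, 48.6 kcal/mol, is 1.7 kcal/mol off, within the allowance; on this step the median added makes the miss larger, not smaller. This step is one of the 120 steps counted.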